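`COC(=O)[C:9](CO)=[CH2:2].FC(F)(F)[C:10](=[O:6])[O:3][OH:7]`

Let us start with the left-hand side. C9 carries the ester group and a hydroxymethyl group, and C2 is the methylene end of the C2-C9 double bond. In the other molecule, C10 carries the trifluoromethyl group and the doubly bound O6, O3 links C10 to O7, and O7 carries H7. We write the step as `COC(=O)[C:9](CO)=[CH2:2].FC(F)(F)[C:10](=[O:6])[O:3][OH:7]>>COC(=O)[C@:9]1(CO)[CH2:2][O:7]1.FC(F)(F)[C:10]([OH:6])=[O:3]`.

The step drawn here, read from left to right, is an epoxidation of an alkene by a peracid (the Prilezhaev reaction).

From the drawing, C2-O7, C9-O7 and H7-O6 form, while the O7-H7 bond and O7-O3 break.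

Now for what the structures alone might suggest. The forecaster reasoned that the ester should raise the barrier, since the peracid would act as an electrophile. It reasoned that the trifluoromethyl group should partly compensate by making the peroxide oxygen more electrophilic. The forecaster thought that the free hydroxyl could reach the peracid in the transition state and give a further lowering. For the overall energy, the forecaster reasoned that two strong carbon-oxygen bonds and the finished acid would outweigh the weak oxygen-oxygen bond. It judged the lost carbon-carbon pi bond to be the main cost. It expected the step to be strongly exothermic.

How high is the saddle point? For the count, unless something else is named, barriers are counted from the separated molecules and given in electronic energy, in the gas phase, at ωB97M-V/def2-TZVP//B3LYP-D3(BJ)/def2-SVP. The calculation gives a barrier that comes to 18.6 kcal/mol in electronic energy above the separated molecules at ωB97M-V/def2-TZVP//B3LYP-D3(BJ)/def2-SVP in the gas phase.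

The blind forecast of 17.0 kcal/mol for the barrier in electronic energy above the separated molecules at ωB97M-V/def2-TZVP//B3LYP-D3(BJ)/def2-SVP in the gas phase came out 1.6 kcal/mol too low, which counts as a hit.

The two molecules can also sit together as a complex, and that minimum is a starting point of its own. From that zero we get a barrier that comes to 25.6 kcal/mol in electronic energy above the complex of the two partners at ωB97M-V/def2-TZVP//B3LYP-D3(BJ)/def2-SVP in the gas phase.

Now the gap between the two zeros. Counted from the complex of the two partners the barrier in electronic energy at B3LYP-D3(BJ)/def2-SVP in the gas phase is 11.7 kcal/mol higher than counted from the separated molecules. One caution: in a basis of this size each partner borrows the other's basis functions once the two are close, which lowers the complex and the transition state by a few kcal/mol against the separated molecules (basis-set superposition).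

Our next question is what the method does to this same saddle point. Keeping the structures of the saddle point and of the minima on both sides as B3LYP-D3(BJ)/def2-SVP gave them, the barrier in electronic energy above the separated molecules in the gas phase is 5.8 kcal/mol at B3LYP-D3(BJ)/def2-SVP, 19.3 kcal/mol at M06-2X/6-31G(d), 9.7 kcal/mol at PBE0-D3(BJ)/def2-SVP, 15.3 kcal/mol at ωB97X-D/6-311+G(d,p) and 18.6 kcal/mol at ωB97M-V/def2-TZVP.

Let us take the shifts one at a time. For the first comparison, with B3LYP-D3(BJ)/def2-SVP as the reference, PBE0-D3(BJ)/def2-SVP//B3LYP-D3(BJ)/def2-SVP gives a barrier, counted from the separated molecules, that is 3.9 kcal/mol higher, in electronic energy in the gas phase. For the second, with B3LYP-D3(BJ)/def2-SVP as the reference, ωB97X-D/6-311+G(d,p)//B3LYP-D3(BJ)/def2-SVP gives a barrier, counted from the separated molecules, that is 9.5 kcal/mol higher, in electronic energy in the gas phase. For the third, with B3LYP-D3(BJ)/def2-SVP as the reference, M06-2X/6-31G(d)//B3LYP-D3(BJ)/def2-SVP gives a barrier, counted from the separated molecules, that is 13.5 kcal/mol higher, in electronic energy in the gas phase.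

Where does the step lead? We arrive at a -51.8 kcal/mol reaction energy in electronic energy between the separate, relaxed molecules of the two sides at ωB97M-V/def2-TZVP//B3LYP-D3(BJ)/def2-SVP in the gas phase.

The blind forecast of -55.0 kcal/mol for the reaction energy in electronic energy between the separate, relaxed molecules of the two sides at ωB97M-V/def2-TZVP//B3LYP-D3(BJ)/def2-SVP in the gas phase came out 3.2 kcal/mol too low.

The path itself spans a -57.5 kcal/mol reaction energy in electronic energy between the minima at the two ends of the path at ωB97M-V/def2-TZVP//B3LYP-D3(BJ)/def2-SVP in the gas phase.

The geometry's own method gives a -57.0 kcal/mol reaction energy in electronic energy between the minima at the two ends of the path at B3LYP-D3(BJ)/def2-SVP in the gas phase.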